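`[CH:4]#[N+:9][CH2-:7].COc1cccc([C:6]#[C:5]C)c1`

The bonds to be made are C4-C6 and C7-C5, and none has to be broken, in the reaction `[CH:4]#[N+:9][CH2-:7].COc1cccc([C:6]#[C:5]C)c1>>COc1cccc([C:6]2=[C:5](C)[CH2:7][N:9]=[CH:4]2)c1`. The step drawn here, read from left to right, is a 1,3-dipolar cycloaddition of a nitrile ylide to an alkyne. The ylide `[CH:4]#[N+:9][CH2-:7]` is a chain of three atoms: C4, N9 and C7. C4 is a terminal carbon that bears one hydrogen and is triply bonded to N9. N9 carries the formal positive charge and is singly bonded to C7, a methylene end that carries the formal negative charge. The alkyne `C[C:5]#[C:6]c1cccc(OC)c1` is internal: C6 bears an aryl ring with a methoxy group in the meta position, and C5 bears a methyl group. The product `COc1cccc([C:6]2=[C:5](C)[CH2:7][N:9]=[CH:4]2)c1` contains a new five-membered ring of C4, C6, C5, C7 and N9. In this ring C6-C5 is drawn as a double bond, and the neutral N9 is doubly bonded to C4, which bears one hydrogen and the new bond to C6. C7 is a methylene group between N9 and C5, and C5 bears the methyl group beside its new bond to C7. The geometries come from B3LYP-D3(BJ)/def2-SVP; the barriers, electronic energies in the gas phase, count from the separated molecules. At M06-2X/def2-TZVP this step's barrier is 12.8 kcal/mol, at ωB97M-V/def2-TZVP 12.0 kcal/mol: a move by -0.8 kcal/mol. Over 143 steps of the class, computed alike, that change has a median of -0.4 kcal/mol; its middle eight tenths run from -0.7 kcal/mol to 0.0 kcal/mol: this step lies under the lower end of that span. In the median the class hardly moves, by -0.4 kcal/mol: what matters is the allowance; take the barrier at M06-2X/def2-TZVP of a next step computed alike and add the median of its class; the barrier at ωB97M-V/def2-TZVP should lie within 0.4 kcal/mol of that: it held in eight of ten or more of these steps. Taken as it is, this step's barrier at M06-2X/def2-TZVP misses the one at ωB97M-V/def2-TZVP by 0.8 kcal/mol; with the median added the sum reads 12.4 kcal/mol and misses by 0.4 kcal/mol: within the allowance; the allowance is the longer of the span's two sides from the median, so a step beyond the end nearer the median can still lie within the allowance. The 143 steps counted include this step.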